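In `C[SiH:1](C)[C@H:8]1[CH:4]=[CH:9][CH:2]=[C:7]1c1ccc(F)cc1>>C[SiH:1](C)[C@@H:4]1[CH:8]=[C:7](c2ccc(F)cc2)[CH:2]=[CH:9]1`, Si1-C4 forms. Si1-C8 breaks in the same step. Everything else in this step is a reshuffling of ring bonds, and I can read it straight off the drawing. Both structures are cyclopentadienes, with a ring of five carbons. On the left, C8 is the one saturated ring carbon: it holds the dimethylsilyl group and one hydrogen, and it is bonded to C4 and C7. The drawn double bonds join C4 to C9 and C2 to C7, and C7 carries the para-fluorophenyl group. On the right, the saturated carbon is C4, which holds silicon and one hydrogen and is bonded to C8 and C9.

C4 and C8 are direct neighbours in the ring. Silicon therefore travels by one ring position. Now the bookkeeping. C8 gives up silicon and needs a double bond, and C8-C7 rises to a double bond. C4 takes on silicon and has to give up its double bond, and C4-C9 drops to a single bond. That leaves the two remaining ring bonds to trade places: C2-C7 drops to a single bond and C9-C2 rises to a double bond. Four ring bonds change order, and the fifth, between C4 and C8, stays single on both sides. In the reactant the silicon-bearing carbon is bonded to C7; in the product C4 has no bond to C7, and C8 stands between the two. What does this walk of silicon cost?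

No structure was relaxed in a solvent: each number there rests on single points at the gas-phase geometries and is set against the gas phase; energies are electronic, at B3LYP-D3(BJ)/def2-SVP, the barrier counted from the minimum at the reactant end of the path; 0.5 kcal/mol or less counts as about the same. For the passage of silicon from C8 to C4 the calculation gives a barrier of 15.1 kcal/mol in the gas phase. The para-fluorophenyl group stays on C7 throughout. The conductor-like model lowers the barrier by 0.7 kcal/mol in acetonitrile and lowers it by 0.4 kcal/mol in toluene: the second counts as about the same as in the gas phase. SMD lowers the barrier by 0.7 kcal/mol in acetonitrile and lowers it by 0.3 kcal/mol in toluene: the second counts as about the same as in the gas phase. The conductor-like model and SMD lie within 0.5 kcal/mol of each other in the barrier, for each solvent. Silicon keeps its two methyl groups and its hydrogen in the product. Charges are IAO charges. The labelled atoms are silicon, Si1, and the five ring carbons C2, C4, C7, C8 and C9, and at them Si1-C4 forms, Si1-C8 breaks, C8-C7 rises to a double bond, C9-C2 rises to a double bond, C4-C9 drops to a single bond and C2-C7 drops to a single bond. At the transition state the labelled atoms bear about as much charge, signs aside, as at the reactant end of the path. In every 100 steps computed alike whose labelled atoms bear about as much charge, signs aside, at the transition state, acetonitrile in the conductor-like model lowers the barrier in 46, raises it in 18 and leaves it about the same in 36: this step belongs to the 46 with the lower barrier; in SMD acetonitrile lowers this step's barrier.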